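The azide `N#CC[N:4]=[N+:9]=[N-:8]` is a chain of three nitrogen atoms. N4 at one end of that chain carries the cyanomethyl group, N9 stands in the middle, and N8 at the other end has no group on it and bears the formal negative charge as drawn. The alkene `C/[CH:5]=[CH:6]/CO` has its double bond between C5 and C6. C5 bears a methyl group, C6 bears a hydroxymethyl group, and each of these two carbons also has one hydrogen. The two ends of the azide differ, and the two ends of the alkene differ as well. Addition across the double bond joins N4 to one carbon and N8 to the other, closing a ring of five atoms, and that pairing can run in two ways. Path 2, `N#CC[N:4]=[N+:9]=[N-:8].C/[CH:5]=[CH:6]/CO>>C[C@@H:5]1[N:8]=[N:9][N:4](CC#N)[C@H:6]1CO`, forms N4-C6 and N8-C5. Its product `C[C@@H:5]1[N:8]=[N:9][N:4](CC#N)[C@H:6]1CO` has the nitrogen with the cyanomethyl group bonded to the carbon with the hydroxymethyl group, and the carbon with the methyl group bonded to N8. Path 1, `N#CC[N:4]=[N+:9]=[N-:8].C/[CH:5]=[CH:6]/CO>>C[C@@H:5]1[N:4](CC#N)[N:9]=[N:8][C@H:6]1CO`, forms N4-C5 and N8-C6. Its product `C[C@H:5]1[C@H:6](CO)[N:8]=[N:9][N:4]1CC#N` has the nitrogen with the cyanomethyl group bonded to the carbon with the methyl group, and the carbon with the hydroxymethyl group bonded to N8. On both paths C5-C6 drops to a single bond and N4-N9 drops to a single bond. The progress of each new bond is followed through its bond order, and the bond orders are of Wiberg's kind, in the IAO basis, at B3LYP-D3(BJ)/def2-SVP. How long are the two new bonds at each transition state, and how far has each come? How high is each barrier, and do the two barriers separate the paths? Path 2 comes first. Its saddle point holds the reacting atoms in a ring of five atoms. Of the two new bonds there, N4-C6 at the transition state of path 2, 2.19 Å, is longer than N8-C5, 2.15 Å. How far have these two come? N4-C6 has made 30% of its change in bond order at the transition state of path 2, and N8-C5 has made 36% of its change in bond order. Path 1 passes through a saddle point with its reacting atoms also in a ring of five atoms. For the new bonds of this path, N4-C5 at the transition state of path 1, 2.23 Å, is longer than N8-C6, 2.16 Å. In terms of bond order, N4-C5 has made 29% of its change in bond order at the transition state of path 1, and N8-C6 has made 35% of its change in bond order. Now the height of each saddle point. Both paths begin from the same two molecules, and their barriers can be set side by side. Energies are given in electronic energy at ωB97M-V/def2-TZVP//B3LYP-D3(BJ)/def2-SVP in the gas phase, unless something else is named, and a barrier is counted from the separated molecules. For these two saddle points, the barrier in electronic energy above the separated molecules at ωB97M-V/def2-TZVP//B3LYP-D3(BJ)/def2-SVP in the gas phase on path 2, 17.7 kcal/mol, and that on path 1, 18.0 kcal/mol, are about the same. Put as a gap, the barrier in electronic energy above the separated molecules at ωB97M-V/def2-TZVP//B3LYP-D3(BJ)/def2-SVP in the gas phase of path 1 and that of path 2 lie 0.3 kcal/mol apart, which counts as about the same. On the question of the two paths, path 2 and path 1 lie too close to name a winner. Where do the two saddle points stand between starting molecules and ring? In the calculation, the transition state is early in both paths. What of the two products? Between the two sides of each reaction, the reaction energy in electronic energy between the separate, relaxed molecules of the two sides at ωB97M-V/def2-TZVP//B3LYP-D3(BJ)/def2-SVP in the gas phase on path 2, -37.3 kcal/mol, and that on path 1, -37.7 kcal/mol, are about the same. One further comparison of the barriers remains, from the method used for the geometries. The barrier in electronic energy above the separated molecules at B3LYP-D3(BJ)/def2-SVP in the gas phase on path 2, 10.4 kcal/mol, and that on path 1, 10.7 kcal/mol, are about the same.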